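What is the barrier of the step `[C@@H]12[C@@](C2)(c2ccc(N)cc2)C(=O)N(C1=O)C[C:7]#[CH:1].c1c(ccc(C[N:5]=[N+:2]=[N-:9])c1)F>>c1(ccc(F)cc1)C[n:5]1[n:2][n:9][c:7]([cH:1]1)CN1C(=O)[C@@]2([C@@H](C2)C1=O)c1ccc(cc1)N`, and what lengths do C1-N5 and C7-N9 have at its transition state?

The forecaster pictured a single step with both new bonds forming at once. Read left to right, the step is a cycloaddition of an azide to a terminal alkyne that gives the 1,4-triazole. The substrate carries the terminal alkyne: C1 is its terminal carbon, and C7 is the internal carbon, joined to the methylene on the imide nitrogen. The fluorobenzyl azide has N5 on its benzylic methylene, N2 in the centre and N9 as the terminal atom. In the product C1 is bonded to N5 and C7 to N9, and these two new bonds complete the triazole.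

The forecaster reasoned that the imide nitrogen would withdraw electron density only weakly through the saturated carbon, and it concluded that the alkyne should stay close to a simple alkyl alkyne. It judged that the fluorobenzyl group should have only a weak electronic effect behind its methylene. The forecaster expected a barrier like that of a simple alkyl azide with a simple alkyl alkyne. It reasoned that the main cost would be bending the azide and the alkyne before much bonding paid back. The forecaster concluded that attractive contacts between the two large partners should trim the figure slightly.

For the transition state the forecaster expected both forming bonds to be long and mildly unequal. The forecaster judged N9 to be unencumbered as the terminal atom of the azide, and it reasoned that the bond to C7 should be somewhat advanced. It expected the bond from N5 to C1 to lag slightly because N5 bore the benzyl group. It thought that the substituent on the alkyne should limit this difference.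

Both geometries and energies stem from OrbMol v2, which is a neural network potential. The potential stands in for ωB97M-V with def2-TZVPD. A small network taught on similar steps at the potential's target DFT level corrected both geometries and energies. Values are gas-phase electronic energy, measured from the separated molecules. For the step as a whole the calculation shows a -78.1 kcal/mol reaction energy between the isolated, relaxed molecules of both sides. The step has a barrier that comes to 14.1 kcal/mol. The blind forecast of 19.0 kcal/mol for the barrier turned out 4.9 kcal/mol too high. The barrier belongs to one starting conformer.

The finished ring has a C1-N5 separation of 1.35 Å at the product end of the path and a C7-N9 distance of 1.36 Å at the path's product end.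

Now the bonds at the saddle point. GFN2-xTB gave the Wiberg bond orders and the charges. The alkyne and azide bonds show a C1-C7 bond order of 2.58 at the saddle, an N5-N2 bond order of 1.45 and an N2-N9 bond order of 2.10. The forming bonds show a C1-N5 bond order of 0.28 and a C7-N9 bond order of 0.27.

The optimised saddle point shows C1-N5 at 2.10 Å in the transition state. The guess of 2.22 Å for C1-N5 ended up 0.12 Å too long. The same structure has C7-N9 measuring 2.17 Å in the transition structure. The forecast of 2.12 Å for C7-N9 was 0.05 Å too short. The guess that C1-N5 would lag behind C7-N9 did not hold, as C1-N5 is the shorter of the two at the saddle.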